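`[Pd:4]([C@H:6]([CH2:1]c1c(c(cc(c1)Cl)Cl)OC[C@@H](O)COc1c(cc(cc1Cl)Cl)Cl)C(OC)=O)(<-[C:2]1N(C(=C(N1C)C)C)C)[Br:5]`

We begin with what both sides of the step keep: Pd4 with both of its ligands, the methyl ester on C6, and on C1 a chlorinated benzene ring whose ether chain carries a secondary alcohol and ends in a second chlorinated benzene ring. On the board we write the whole step: `[Pd:4]([C@H:6]([CH2:1]c1c(c(cc(c1)Cl)Cl)OC[C@@H](O)COc1c(cc(cc1Cl)Cl)Cl)C(OC)=O)(<-[C:2]1N(C(=C(N1C)C)C)C)[Br:5]>>[PdH:4]<-1([Br:5])(<-[CH:1](=[CH:6]1C(=O)OC)c1c(OC[C@H](COc2c(Cl)cc(Cl)cc2Cl)O)c(cc(c1)Cl)Cl)<-[C:2]1N(C)C(=C(N1C)C)C`. What happens here is the loss of a beta hydrogen from a palladium alkyl to the metal. Our shapes and numbers all come from one place, and we name it now. The neural network potential OrbMol v2 gave both energies and geometries. We read the drawing from the metal outward. In the starting complex Pd4 bears a tetramethyl imidazolylidene carbene and bromide. Pd4 sits on C6, which also carries the ester, and the neighbouring carbon C1 carries the aryl ring and H1. In the drawing Pd4-H1 forms while C1-H1 breaks; C1 joins Pd4 as part of the bound alkene.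

The drawing leaves some questions open, and we put them on the board before going further. Does H1 already feel the metal at the start? At the start H1 and C1 are held by Pd4 in an agostic contact, which the drawing leaves out. Which groups face each other across Pd4? At the start C6 stands across Pd4 from C2, at the end the former H1 from Br5, and no rearranged form was examined. How do the ester and the aryl ring lie on the new alkene? At the end the two groups on the bound alkene stand on one side of the double bond. The remaining steps of the cycle were not calculated.

Now we walk through the shape, beginning with the hydrogen on its way across. C1-H1 is 1.20 Å in the reactant form and 1.67 Å at the saddle. Pd4-H1 runs from 1.56 Å at the transition state to 1.54 Å in the product form. Next we follow the metal and its two carbons. Pd4-C1 is 2.29 Å in the reactant form and 2.23 Å at the saddle. At the saddle point Pd4-C6 reads 2.11 Å; it is 2.03 Å in the reactant form and 2.21 Å in the product form. Between those carbons, the bond to watch is the one becoming the alkene. C6-C1 runs from 1.49 Å in the reactant form to 1.41 Å at the transition state and to 1.37 Å in the product form. Last come the ligands that ride along through the whole step. At the transition state Pd4-Br5 stands at 2.49 Å; it is 2.43 Å in the reactant form and 2.54 Å in the product form. Pd4-C2 runs from 2.07 Å in the reactant form to 2.03 Å at the saddle point and to 1.99 Å in the product form.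

We turn to the energies and first settle where they come from. OrbMol v2 aims to copy ωB97M-V/def2-TZVPD, and a small network taught at that level on similar steps corrected the electronic energies. How far up is the saddle point, and where does the end sit? Gas-phase electronic energy is meant, counted from the starting form, if nothing else is said. From the start we find a climb of 3.0 kcal/mol in electronic energy to the saddle point. A single starting conformer underlies the barrier. Beside that number we write a free energy barrier of 1.8 kcal/mol at 298 K and one atmosphere (low modes treated after Grimme). The thermal terms stem from the uncorrected potential. We add one caution to the board. Electronic energies hold no zero-point energy, while a hydrogen moves in this step. The end lies at -0.4 kcal/mol in electronic energy against the start, which counts as level. In free energy at 298 K the end lies at -1.0 kcal/mol against the start.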